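Here is the step, and you begin with the groups on its reacting atoms: `FC(F)(F)C(F)(F)[C:8](/[CH:3]=[CH:5]\[CH:7]=[CH2:2])=[O:9]>>FC(F)(F)C(F)(F)[C:8]1=[CH:3][CH:5]=[CH:7][CH2:2][O:9]1`. As drawn, from left to right, this step is a 6 pi electrocyclic ring closure. What sits on C8? It is the carbonyl carbon of a ketone, doubly bonded to O9, and it also carries a pentafluoroethyl group and the chain through C3. And the other end of the chain? C2 is a methylene end with two hydrogens, doubly bonded to C7. Between the carbonyl and that end lie C3, C5 and C7, each bearing one hydrogen. The reactant is an open-chain ketone with two carbon-carbon double bonds, C3-C5 and C2-C7, joined through a single bond, and the C3-C5 double bond is drawn cis, with C8 and C7 on the same side of it.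

Which bonds change? C2-O9 is the one new bond: it forms between the methylene end and the carbonyl oxygen, and no bond breaks. The other five are changes of order. C8-O9 drops to a single bond, and C3-C8 rises to a double bond. C5-C3 drops to a single bond, and C7-C5 rises to a double bond. C2-C7 drops to a single bond.

What is new in the product? A six-membered ring of five carbons and one oxygen, closed by the new bond: O9 now links C2 and C8, C2 is a ring methylene, and C8 keeps the pentafluoroethyl group and now has its double bond to C3.

Gas phase, electronic energies, barriers from the reactant at its lowest located minimum; the geometries come from B3LYP-D3(BJ)/def2-SVP. At M06-2X/def2-TZVP this step's barrier is 22.8 kcal/mol, at ωB97M-V/def2-TZVP 21.7 kcal/mol: a move by -1.1 kcal/mol. For that change the class's median is -0.4 kcal/mol over 171 steps computed alike; eight of ten lie between -1.0 kcal/mol and +0.2 kcal/mol; this step lies under the lower end of that span. A small median move, -0.4 kcal/mol: what counts on a next step of this class computed alike is the allowance, 0.6 kcal/mol around the barrier at M06-2X/def2-TZVP with the median added: it held in eight of ten or more of these steps. On this step itself 22.8 kcal/mol with the median added gives 22.4 kcal/mol, 0.7 kcal/mol from the 21.7 kcal/mol at ωB97M-V/def2-TZVP: outside that allowance; taken as it is, the barrier at M06-2X/def2-TZVP misses that at ωB97M-V/def2-TZVP by 1.1 kcal/mol; this step is one of the 171 steps counted.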